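The forecaster thought at once of a four-membered arrangement when it saw the structures. I retell that reasoning before I look at any number.

The reactants are `NC(N)N=C=O` and `[H][H]`. The product is `NC(N)NC=O`. With labels the whole step reads `NC(N)[N:8]=[C:1]=O.[H][H]>>NC(N)[NH:8][CH:1]=O`. I read the changes off the drawing. C1-Ha forms. N8-Hb forms. Hb-Ha breaks. N8-C1 drops to a single bond. The four reacting atoms make a ring of four atoms at the transition state.

Now the forecast. The forecaster reasoned that dihydrogen is a poor partner, since its bond is strong and nonpolar. It reasoned that the small ring would force awkward angles on the two new bonds. The forecaster thought that the polarity of the isocyanate would help somewhat. It pictured C1 as the electrophilic site that would take the hydride-like hydrogen. It pictured N8 as the basic site that would take the proton-like hydrogen. The forecaster argued that the two amino groups on the neighbouring carbon would raise the basicity of N8 (a mistake, since across that saturated carbon they withdraw electrons inductively), and that this supposed rise should ease the barrier somewhat. Even so, it expected the barrier to remain high.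

On the look of the transition state the forecaster weighed two things. It reasoned that a strongly exothermic reaction should pull the transition state toward the reactant side. It reasoned also that the difficulty of breaking dihydrogen should demand a stretched Hb-Ha bond there. It expected C1-Ha to be still long at that point. The forecaster concluded that the transition state would be central.

That is all of the forecast. I turn to the calculation.

The saddle point and the energies are the RGD1 data set's: electronic energies at B3LYP-D3/TZVP in the gas phase, each side as the set optimised it, each molecule on its own. The set assigned the saddle point to this reaction with a trained classifier and reports no path followed from it at a DFT level. Bond orders (Wiberg, IAO basis) and IAO charges are ours, at B3LYP-D3(BJ)/def2-SVP on the set's geometries.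

I take geometry before energy. The hydrogen that goes to carbon is my opening question, and the optimised saddle point has a C1-Ha distance of 1.51 Å at the transition state. On that length, the forecast of 1.45 Å for C1-Ha is 0.06 Å shorter than the calculated value and counts as a hit. Next I ask about the bond inside dihydrogen, and I find an Hb-Ha distance of 1.01 Å. The forecast of 1.05 Å for Hb-Ha is 0.04 Å longer than the calculated value and counts as a hit. The remaining contact of the ring shows an N8-Hb distance of 1.37 Å.

Lengths are one measure. Bond orders are the other, and I go through them bond by bond. The new bond to carbon: C1-Ha has made 41% of its change in bond order. The new bond to nitrogen: N8-Hb has made 39% of its change in bond order. I set these two side by side, and C1-Ha and N8-Hb are about equally far along at the transition state. For the breaking bond, Hb-Ha has made 66% of its change in bond order at the transition state. Against the bond to carbon, at the transition state, Hb-Ha is further along than C1-Ha. The bond that only changes its order comes with an N8-C1 bond order of 1.55 at the transition state. Over the set, the three forming and breaking bonds have made 48% of their change in bond order on average. I also note a synchronicity of 0.82 at the transition state. Where does the saddle point stand between the two sides? Here the blind forecast that the transition state would be central holds: the saddle point is central.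

Now the energies. I begin with the balance of the two sides, and the computed result is a reaction energy that comes to -25.9 kcal/mol. For the way back, the same data give an 87.0 kcal/mol reverse barrier above the product. The forward climb is the one I kept for the end, and it comes out as a 61.1 kcal/mol barrier above the separate reactants. As to that height, the blind forecast of 60.0 kcal/mol for the barrier lies 1.1 kcal/mol under the calculated value and counts as a hit.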